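Start with the drawn reaction, `CC(C)(C)C[C@@:3]1([Cl:1])[N:2]=[N:9]1>>CC(C)(C)C[C:3][Cl:1].[N:2]#[N:9]`, and with the groups around the reacting carbon. As drawn, from left to right, this step is a loss of dinitrogen from a diazirine to a carbene. C3 is the ring carbon of the reactant, and outside the ring it carries two groups: the chlorine Cl1 and a methylene carbon, whose other carbon neighbour bears three methyl groups. The ring of the reactant has three atoms, C3, N2 and N9, with N2 and N9 joined by a bond drawn double. Neither nitrogen carries a hydrogen or any other group, and no atom in the drawing bears a formal charge. Two bonds break, C3-N2 and C3-N9. The two nitrogens leave as one molecule, dinitrogen, with N2-N9 drawn as a triple bond. In the carbene, C3 has two neighbours, Cl1 and the methylene carbon. The geometries are those optimised in the gas phase, and a solvent model enters by single-point energies on them; a barrier is counted from the reactant at its lowest located minimum; barriers are told in electronic energy, at B3LYP-D3(BJ)/def2-SVP. This step has a barrier of 35.3 kcal/mol in a conductor-like polarizable continuum model of acetonitrile and one of 36.1 kcal/mol in the SMD (solvation model based on density) continuum model of acetonitrile; that makes a shift of +0.8 kcal/mol. Looking at all 105 counted steps of this class, the shift of the barrier has +0.6 kcal/mol as its median and +0.1 kcal/mol to +1.0 kcal/mol as the span of eight in ten; this step belongs to those counted and lies within that span. For a further step that belongs to this class, to get the barrier in the SMD model of acetonitrile, add 0.6 kcal/mol to the one in the conductor-like model of acetonitrile; the margin that goes with the estimate is 0.5 kcal/mol, the span's greatest distance from the median; such a margin leaves each model's own error aside; with 0.5 kcal/mol of margin on 0.6 kcal/mol, eight cases of ten share the sign of the shift, while its size runs from +0.1 kcal/mol to +1.0 kcal/mol. This step's barrier by the rule is 35.3 kcal/mol plus 0.6 kcal/mol, which is 35.9 kcal/mol, while the SMD model of acetonitrile gives 36.1 kcal/mol; the two lie 0.2 kcal/mol apart, inside the margin; had nothing been added, 0.8 kcal/mol would lie between the two.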